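As drawn in `C1CC1[C:3]#[N+:6][N-:7][CH:9]=[CH2:8]>>C1CC1[C:3]1=[N:6][N:7]=[CH:9][CH2:8]1`, a cyclopropyl group sits on C3 and a vinyl group sits on N7, with C9 as its inner carbon and C8 as its methylene end. The step drawn here, read from left to right, is a 1,5-electrocyclisation of an N-vinyl nitrile imine.

The reactant `[CH2:8]=[CH:9][N-:7][N+:6]#[C:3]C1CC1` is an open chain of five atoms running C3, N6, N7, C9, C8, with the cyclopropyl group on the C3 end. C3 bears no hydrogen: it is bonded to the cyclopropyl group and, by a triple bond, to N6. N6 bears the formal positive charge and N7, its neighbour, the formal negative charge. N7 has two neighbours, N6 and C9, and bears no hydrogen. C9 bears one hydrogen and C8 bears two, and these two carbons are joined by a double bond. The three-membered ring of the cyclopropyl group stays as drawn on both sides.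

Reactant and product are isomers: one molecule goes in and one molecule comes out, and no hydrogen changes its carbon. The two ends of the chain, C3 and C8, are the atoms that meet. C3-C8 forms, and no bond is drawn as breaking. Along the chain, C3-N6 drops to a double bond, N7-C9 rises to a double bond, and C9-C8 drops to a single bond.

The product `[CH:9]1=[N:7][N:6]=[C:3](C2CC2)[CH2:8]1` is a five-membered ring, closed by the new bond C3-C8, with no formal charge on either nitrogen. In it C8 is a methylene carbon bonded to both C3 and C9.

Counted from the reactant at its lowest located minimum; in this class one molecule passes through the saddle point; all at B3LYP-D3(BJ)/def2-SVP, geometries and harmonic frequencies too, as an ideal gas at 298.15 K and 1 atm. Added here are the changes in zero-point energy and thermal enthalpy and the entropy term, which is minus the temperature times the change in entropy. In electronic energy 16.5 kcal/mol, in free energy 17.3 kcal/mol: this reaction's correction comes to +0.8 kcal/mol. By itself the entropy term is +1.9 kcal/mol: on one molecule's way to the saddle point, translation and nearly all rotation stay as they were. Over 99 counted reactions of the class: a median of +0.7 kcal/mol, -0.1 kcal/mol to +1.2 kcal/mol for four in five; here it lies inside that range. For a further reaction of the class: its electronic barrier plus 0.7 kcal/mol, margin 0.8 kcal/mol: enough in at least four of five counted reactions. For this reaction the sum is 17.2 kcal/mol, the computed barrier 17.3 kcal/mol: a gap of 0.1 kcal/mol, inside the margin.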